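In `C[N:6](C)[N:7](N)[CH2:8][C:2]#N>>N[N:7]=[CH2:8].C[N:6](C)[C:2]#N` the bond to be made is N6-C2, and the bonds to be broken are C8-C2 and N7-N6. Sorted by what happens to the bonds, this step stands with steps that start from one molecule, from a public data set, recomputed at one level, in which likewise a carbon-nitrogen bond forms, a carbon-carbon bond breaks, a nitrogen-nitrogen bond breaks and a carbon-nitrogen single bond becomes a double bond. In the steps of one class the same bonds change and the same ones share an atom; the members have at most 9 non-hydrogen atoms. The reactant `C[N:6](C)[N:7](N)[CH2:8][C:2]#N` is an open molecule built on a chain of three nitrogen atoms. Its central nitrogen, N7, has three neighbours: N6, a terminal amino group and the methylene carbon C8. N6 bears two methyl groups beside its bond to N7 and carries no hydrogen. C8 bears two hydrogens and is joined to C2, the carbon of a cyano group, whose triple bond ends in an unlabelled nitrogen. No atom in the drawing carries a formal charge, and the reactant contains no ring. C2 and N6 are linked through C8 and N7 alone. At the saddle point, N6, N7, C8 and C2 form a ring of four atoms. The single reactant gives two molecules. C8-N7 rises to a double bond in the hydrazone of formaldehyde `[CH2:8]=[N:7]N`, where N7 bears the amino group and C8 bears two hydrogens. N6-C2 is the new bond of dimethylcyanamide `C[N:6](C)[C:2]#N`, where N6 bears two methyl groups and the cyano group. Measured from the minimum at the reactant end of the path, the two barriers share one level, B3LYP-D3(BJ)/def2-SVP, which also gave geometries and harmonic frequencies; the gas counts as ideal, 1 atm, 298.15 K; in this class one molecule passes through the saddle point. The Gibbs free energy of activation is the electronic barrier plus the changes in zero-point energy and thermal enthalpy, plus the entropy term, which is minus the temperature times the change in entropy. In electronic energy the barrier is 50.8 kcal/mol, in free energy 48.7 kcal/mol: this step's correction comes to -2.1 kcal/mol. Four in five of 55 counted steps of the class show a correction from -4.3 kcal/mol to -1.0 kcal/mol, median -2.7 kcal/mol; this step's correction lies inside that range. For a further step of the class: its electronic barrier less 2.7 kcal/mol, margin 1.7 kcal/mol: enough in at least four of five counted steps. The rule's answer for this step is 48.1 kcal/mol, the calculated barrier 48.7 kcal/mol; they part by 0.6 kcal/mol: inside the margin.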